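How high is the barrier of this step, and how far does that number differ from one level of theory to another?

Let us start with the drawing: `CO[B:4](OC)[CH2:6]/[CH:7]=[CH:9]\C.FC[CH:8]=[O:5]>>CO[B:4](OC)[O:5][C@@H:8](CF)[C@H:9](C)[CH:7]=[CH2:6]`. B4 is a boron atom that carries two methoxy groups and is bonded to the methylene carbon C6. C6 is bonded to C7, and C7 is joined by a double bond to C9, which carries a methyl group. In the aldehyde, C8 carries a fluoromethyl group and is doubly bonded to O5.

The step drawn here, read from left to right, is an allylboration of an aldehyde.

Now compare the two sides of the drawing. C9-C8 forms, B4-O5 forms, and C6-B4 breaks. Meanwhile C7-C6 rises to a double bond, C9-C7 drops to a single bond, and O5-C8 drops to a single bond. At the saddle point, the reacting atoms form a ring of six atoms, in a boat shape. The saddle point and the minima on both sides were optimised at B3LYP-D3(BJ)/def2-SVP in gas phase, and every other level here is a single point on those geometries.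

Two questions are open, then. How high is the barrier at the geometry's own level? And what do the other levels give for the barrier and for the reaction energy?

One convention comes before any energy: barriers are counted from the separated molecules; unless something else is named they are given in electronic energy, in the gas phase, at B3LYP-D3(BJ)/def2-SVP. For this step the calculation gives a 2.3 kcal/mol barrier in electronic energy above the separated molecules at B3LYP-D3(BJ)/def2-SVP in the gas phase. Across the whole step it has a reaction energy in electronic energy between the separate, relaxed molecules of the two sides at B3LYP-D3(BJ)/def2-SVP in the gas phase that comes to -48.3 kcal/mol.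

Next in line stands B3LYP/def2-SVP, with the basis set of the geometry's own level. Its single points give a 10.8 kcal/mol barrier in electronic energy above the separated molecules at B3LYP/def2-SVP//B3LYP-D3(BJ)/def2-SVP in the gas phase. Going from B3LYP-D3(BJ)/def2-SVP to B3LYP/def2-SVP//B3LYP-D3(BJ)/def2-SVP, in electronic energy in the gas phase, raises the barrier, counted from the separated molecules, by 8.5 kcal/mol. For the reaction as a whole, these single points yield a reaction energy in electronic energy between the separate, relaxed molecules of the two sides at B3LYP/def2-SVP//B3LYP-D3(BJ)/def2-SVP in the gas phase that comes to -43.4 kcal/mol.

Now take B3LYP/6-31G(d), which brings in another basis set. Here the single points give an 11.8 kcal/mol barrier in electronic energy above the separated molecules at B3LYP/6-31G(d)//B3LYP-D3(BJ)/def2-SVP in the gas phase. For the reaction as a whole, they yield a reaction energy in electronic energy between the separate, relaxed molecules of the two sides at B3LYP/6-31G(d)//B3LYP-D3(BJ)/def2-SVP in the gas phase that comes to -42.6 kcal/mol. Going from B3LYP-D3(BJ)/def2-SVP to B3LYP/6-31G(d)//B3LYP-D3(BJ)/def2-SVP, in electronic energy in the gas phase, raises the barrier, counted from the separated molecules, by 9.5 kcal/mol.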